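The reaction as drawn is `C[C:8]([CH3:5])=[CH:3][CH-:9][N+:6]#[C:1]c1cc(F)cc(F)c1>>C[C:8](=[CH2:5])/[CH:3]=[CH:9]\[N:6]=[CH:1]\c1cc(F)cc(F)c1`. On the left, C8 carries two methyl groups, and one of them, C5, holds the hydrogen H5. C8 is double-bonded to C3, and C3 is joined to C9, which bears the formal negative charge. C9 is bonded to N6, the atom with the formal positive charge, and N6 is tied by a triple bond to C1, which carries a phenyl ring with two fluorine atoms. The step drawn here, read from left to right, is a [1,6] shift of hydrogen from a methyl group, cis to the dipole on the far carbon of the vinyl group, to the nitrile carbon of a C-vinyl nitrile ylide, giving a 2-azatriene. The drawn structures fix the changes. H5-C5 breaks and H5-C1 forms. C5-C8 rises to a double bond, C8-C3 drops to a single bond, and C3-C9 rises to a double bond. The triple bond at C1 ends as a double bond, and both formal charges are gone in the product. How high is the saddle point between these two ends? From which point is that height counted, and how far does the number move with the level of theory and with the medium? Unless something else is named, barriers are counted from the reactant at its lowest located minimum and given in electronic energy, in the gas phase, at ωB97M-V/def2-TZVP//B3LYP-D3(BJ)/def2-SVP. On that count, the calculation finds a barrier of 15.3 kcal/mol in electronic energy above the reactant at its lowest located minimum at ωB97M-V/def2-TZVP//B3LYP-D3(BJ)/def2-SVP in the gas phase. The path itself also has a starting point of its own. Measured there, the saddle point stands at a barrier of 13.7 kcal/mol in electronic energy above the minimum at the reactant end of the path at ωB97M-V/def2-TZVP//B3LYP-D3(BJ)/def2-SVP in the gas phase. The same geometries serve for other levels of theory. Set side by side, on the geometries optimised at B3LYP-D3(BJ)/def2-SVP, the saddle point's and those of the minima on both sides, the barrier in electronic energy above the reactant at its lowest located minimum in the gas phase comes to 12.4 kcal/mol at B3LYP-D3(BJ)/def2-SVP, 16.5 kcal/mol at M06-2X/def2-TZVP, 11.1 kcal/mol at PBE0-D3(BJ)/def2-SVP and 15.3 kcal/mol at ωB97M-V/def2-TZVP. How far do two of these levels move the number away from that of the geometry? In electronic energy in the gas phase, the change from B3LYP-D3(BJ)/def2-SVP to M06-2X/def2-TZVP//B3LYP-D3(BJ)/def2-SVP raises the barrier, counted from the reactant at its lowest located minimum, by 4.1 kcal/mol, and in electronic energy in the gas phase, the change from B3LYP-D3(BJ)/def2-SVP to PBE0-D3(BJ)/def2-SVP//B3LYP-D3(BJ)/def2-SVP lowers the barrier, counted from the reactant at its lowest located minimum, by 1.3 kcal/mol. What does a surrounding continuum do to the same saddle point? One solvent comes first, under two continuum models. At B3LYP-D3(BJ)/def2-SVP, in electronic energy, a conductor-like polarizable continuum model of acetonitrile in place of the gas phase raises the barrier, counted from the reactant at its lowest located minimum, by 1.3 kcal/mol, and at B3LYP-D3(BJ)/def2-SVP, in electronic energy, the SMD (solvation model based on density) continuum model of acetonitrile in place of the gas phase raises the barrier, counted from the reactant at its lowest located minimum, by 1.8 kcal/mol. The second solvent is treated the same way. At B3LYP-D3(BJ)/def2-SVP, in electronic energy, a conductor-like polarizable continuum model of toluene in place of the gas phase moves the barrier, counted from the reactant at its lowest located minimum, by 0.7 kcal/mol: the two values count as about the same, and at B3LYP-D3(BJ)/def2-SVP, in electronic energy, the SMD (solvation model based on density) continuum model of toluene in place of the gas phase raises the barrier, counted from the reactant at its lowest located minimum, by 1.2 kcal/mol. Where does the step lead? The path ends in a -24.1 kcal/mol reaction energy in electronic energy between the minima at the two ends of the path at ωB97M-V/def2-TZVP//B3LYP-D3(BJ)/def2-SVP in the gas phase. The calculation also returns a -18.9 kcal/mol reaction energy in electronic energy between the minima at the two ends of the path at B3LYP-D3(BJ)/def2-SVP in the gas phase.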